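The bonds to be made and broken are those of `C=[C:1]1[C:6](=O)[NH:2][C:8]1(C)C>>C=[C:1]=[C:8](C)C.O=[C:6]=[NH:2]`: C6-C1 and C8-N2 break, while C8-C1 and N2-C6 each rise to a double bond. A class means here the same pattern of bonds that form, break or change their order, between the same elements; its members are steps of two public data sets, computed anew.

What is the reactant? It is `C=[C:1]1[C:6](=O)[NH:2][C:8]1(C)C`, a lactam whose four-membered ring runs from C1 to C6, on to N2, on to C8 and back to C1. The ring holds three carbons and one nitrogen, and every atom is neutral as drawn.

What sits at each ring atom? C6 is the carbonyl carbon of the amide group and bears a doubly bonded oxygen. N2 is the amide nitrogen and bears one hydrogen. C8 is the saturated ring carbon, joined to N2 and C1, and bears two methyl groups. C1 lies between C6 and C8 and bears a methylene group through an exocyclic double bond.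

Where in the ring do the changing bonds lie? All four bonds of the ring change. The two that break, C6-C1 and C8-N2, share no atom and lie opposite each other, so the ring comes apart into two molecules. No hydrogen changes its place, and neither the methyl groups nor the oxygen are touched.

How many atoms make up the reacting ring? At the saddle point the reacting atoms form a ring of four atoms.

What comes out? One product is `C=[C:1]=[C:8](C)C`, an allene with C1 as its central carbon, now double-bonded on both sides. The other is `[NH:2]=[C:6]=O`, isocyanic acid, with C6 as its central carbon.

Gas phase, electronic energies, barriers from the minimum at the reactant end of the path; the geometries come from B3LYP-D3(BJ)/def2-SVP.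

This step's barrier reads 54.1 kcal/mol at M06-2X/def2-TZVP and 55.7 kcal/mol at ωB97M-V/def2-TZVP, a move by +1.6 kcal/mol. In its class, 85 steps computed alike, the same change comes to +0.6 kcal/mol in the median and to between -0.3 kcal/mol and +1.7 kcal/mol in eight of ten: this step lies inside that span. The barrier at M06-2X/def2-TZVP with the class's median added came within 1.1 kcal/mol of the barrier at ωB97M-V/def2-TZVP in eight of ten or more of these steps: allow for as much on a next step of the class. For this step the sum is 54.7 kcal/mol and the barrier at ωB97M-V/def2-TZVP 55.7 kcal/mol: 1.0 kcal/mol apart, within the allowance; taken as it is, the barrier at M06-2X/def2-TZVP misses that at ωB97M-V/def2-TZVP by 1.6 kcal/mol; this step is one of the 85 steps counted.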